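A: Start with the two reactants as drawn, `CO[C:7]1=[CH:9][C:5](=O)[C@@H:2]1[Si](C)(C)C` and `CO[C:7]1=[CH:9][C:5](=O)[C@@H:2]1CC#N`. Each is a four-membered ring ketone. The ring atoms are C2, C5, C7 and C9. C5 is the carbonyl carbon, C7 carries the methoxy group, C9 carries a hydrogen, and C2 carries a hydrogen plus the group that varies.

B: Which group is that?

A: Trimethylsilyl in the one member, cyanomethyl in the other. Everything else is identical.

B: And which bonds change?

A: C5-C2 breaks and the ring opens. C9-C7 drops to a single bond, C7-C2 rises to a double bond, and C5-C9 rises to a double bond. The open-chain products are `CO/C(C=C=O)=C/[Si](C)(C)C` and `CO/C(C=C=O)=C/CC#N`.

B: The varied group then stands directly on an atom that loses a bond. What would one expect from the structures alone?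

A: The forecaster reasoned that C2 would take on partial positive character as C5-C2 stretched. It mistakenly thought the carbon-silicon bond would stabilise that positive character, but such hyperconjugation needs silicon on a neighbouring carbon, not on C2 itself. The forecaster assumed that silicon would ease the rotation toward the ketene end with its empty orbitals. The forecaster judged that the cyanomethyl group would give scarcely any such help and would slightly destabilise positive character at C2. The forecaster expected the trimethylsilyl member to have the lower barrier, and it guessed a size for the gap. For what follows, energies are given in electronic energy at ωB97M-V/def2-TZVP//B3LYP-D3(BJ)/def2-SVP in the gas phase, unless something else is named, and a barrier is counted from the reactant at its lowest located minimum. The blind forecast that the trimethylsilyl member would have the lower barrier holds: the barrier in electronic energy above the reactant at its lowest located minimum at ωB97M-V/def2-TZVP//B3LYP-D3(BJ)/def2-SVP in the gas phase for the cyanomethyl member, 30.3 kcal/mol, is higher than that for the trimethylsilyl member, 23.7 kcal/mol. On the size of the gap, the blind forecast of 3.0 kcal/mol for the gap by which the trimethylsilyl member would lie below the other, both barriers taken in electronic energy above the reactant at its lowest located minimum at ωB97M-V/def2-TZVP//B3LYP-D3(BJ)/def2-SVP in the gas phase, came out 3.6 kcal/mol too small.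

B: Stated from one member to the other?

A: In the calculation, the barrier in electronic energy above the reactant at its lowest located minimum at ωB97M-V/def2-TZVP//B3LYP-D3(BJ)/def2-SVP in the gas phase of the trimethylsilyl member lies 6.6 kcal/mol below that of the cyanomethyl member.

B: Now the transition states, one member beside the other. The group stands on C2. What about C5-C2, the bond that breaks there, and what about C5 at its far end?

A: The bond orders are of Wiberg's kind, in the IAO basis and the charges are IAO charges, at B3LYP-D3(BJ)/def2-SVP. In the computed structures, the two members are about the same in the share of its change in bond order that C5-C2 has made and the charge on C5, all at the transition state.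

B: And the atom that bears the group?

A: Computed for that atom, the charge on C2 at the transition state of the trimethylsilyl member, -0.56 e, is more negative than that at the transition state of the cyanomethyl member, -0.27 e.

B: How far along the path does the saddle point sit?

A: The transition state is late in both members.

B: Where does the step end?

A: Counted for the whole step, the reaction energy in electronic energy between the separate, relaxed molecules of the two sides at ωB97M-V/def2-TZVP//B3LYP-D3(BJ)/def2-SVP in the gas phase for the trimethylsilyl member, 3.0 kcal/mol, is lower than that for the cyanomethyl member, 4.4 kcal/mol.

B: And with the energies taken at the level of the geometries?

A: The barrier in electronic energy above the reactant at its lowest located minimum at B3LYP-D3(BJ)/def2-SVP in the gas phase for the cyanomethyl member, 27.2 kcal/mol, is higher than that for the trimethylsilyl member, 21.1 kcal/mol.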